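`C[C@H]1[NH:9][C@H:4]1C#N`

I start with the ring in which the bonds change. It has three atoms: C4, H4 and N9. C4 and N9 are already bonded to each other as neighbours in the aziridine ring, and H4 sits on C4. I want the whole molecule in view, so I write the reactant with its labels: `C[C@H]1[NH:9][C@H:4]1C#N`. The small ring holds N9, C4 and a third carbon that carries a methyl group. C4 carries the cyano group and H4. N9 carries one hydrogen of its own.

Now the product: `C[C@H]1[NH2+:9][C-:4]1C#N`. Here N9 has two hydrogens and a formal positive charge. C4 has kept the cyano group and bears a formal negative charge. The aziridine ring itself is still drawn closed. I count two bond changes. C4-H4 breaks. N9-H4 forms. A hydrogen moves from one ring atom to its neighbour, and nothing else in the drawing is altered.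

I set down my questions and leave them open. How high is the climb? Where on the path does the transition state lie? Do the two bonds change in one go or in separate stages? What does the molecule look like at the product end?

I need two conventions. On bonding, by bond order is meant the Wiberg bond order in the IAO basis. On energies, barriers are counted from the minimum at the reactant end of the path; unless something else is named they are given in electronic energy, in the gas phase, at B3LYP-D3(BJ)/def2-SVP.

Now I walk the path from the reactant end. I stop at a point on the way up and look at H4 between its two partners. How close is it to N9 there, and what grip does C4 still have on it? The calculation gives that at 28% of the stretch of the path in which the bonds change the electronic energy at B3LYP-D3(BJ)/def2-SVP in the gas phase is 55.1 kcal/mol above the minimum at the reactant end of the path, with N9-H4 at 1.41 Å (bond order 0.21), C4-H4 at 1.19 Å (0.68).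

Next I look for the top. I ask where the saddle point stands in the stretch. According to the calculation, the transition state comes at 50% of the stretch of the path in which the bonds change. I add its character, again from the calculation: judged by how far the bond changes have come, the transition state is central.

Now the height itself. For the path's own top the calculation gives a barrier of 61.7 kcal/mol in electronic energy above the minimum at the reactant end of the path at B3LYP-D3(BJ)/def2-SVP in the gas phase. I set the second level right beside it, where the calculation gives a barrier of 62.6 kcal/mol in electronic energy above the minimum at the reactant end of the path at ωB97M-V/def2-TZVP//B3LYP-D3(BJ)/def2-SVP in the gas phase.

Then the question of stages. I take each bond by its own midpoint. The calculation finds that C4-H4 reaches half of its change at 46% of the stretch of the path in which the bonds change. It also finds that N9-H4 reaches half of its change at 48% of that stretch. On the shape of the whole course, it finds that along the path the bonds change in one stage.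

What remains is the product end. I look at H4 once more, now on the side of N9. I also ask how much energy the molecule still holds there, with the charges on N9 and C4 drawn as in the product. The calculation gives that at 99% of the stretch of the path in which the bonds change the electronic energy at B3LYP-D3(BJ)/def2-SVP in the gas phase is 52.5 kcal/mol above the minimum at the reactant end of the path, with N9-H4 at 1.02 Å (bond order 0.83), C4-H4 at 1.84 Å (0.05).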